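As drawn, the reactant `[H]/N=[C:2]1\[NH:4][C:7]1(CC)[CH2:5]N` is a three-membered ring made of C2, N4 and C7. C2 carries an exocyclic imine nitrogen, N4 carries a hydrogen, and C7 carries an ethyl group and the aminomethyl carbon C5. Both channels change the same bonds. C5-C2 forms, C5-C7 breaks and C2-N4 breaks, while C7-N4 rises to a double bond. The four reacting atoms form a ring of four at each saddle point. The product is in both cases an open chain with two imine groups, the aminomethyl group now on C2 and the ethyl group remaining on C7. Channel 2 gives `[H]/[N:4]=[C:7](CC)\[C:2]([CH2:5]N)=N\[H]` and channel 1 gives `[H]/[N:4]=[C:7](CC)/[C:2]([CH2:5]N)=N/[H]`. The two products differ only in the configuration drawn at the new imine, that is, on which side of the C7-N4 double bond the hydrogen of N4 stands.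

The forecaster reasoned that the two saddle points would differ only in the sense in which the N4 hydrogen swings into the forming imine. It reasoned that a hydrogen turned toward C2 would direct the N4 lone pair away from the migrating C5. With the hydrogen turned toward the ethyl group, the lone pair was expected to meet the electron density of the bridging bond. The forecaster judged that a lone pair should repel such a bond more than a hydrogen does, and it expected that channel 2 would have the lower barrier.

A word on conventions comes next: charges are IAO charges and bond orders are Wiberg bond orders in the IAO basis, at B3LYP-D3(BJ)/def2-SVP on the data set's geometries. Within channel 2, the three forming and breaking bonds can be set against one another at the saddle point: C2-N4 is further along than C5-C7 at the transition state of channel 2, and at the transition state of channel 2, C5-C7 is further along than C5-C2. Channel 1 is described in the same terms: at the transition state of channel 1, C5-C7 is less advanced than C2-N4, and C5-C7 is further along than C5-C2 at the transition state of channel 1. On the position of the saddle points, the transition state is central in both channels. Beyond that, the two channels are about the same in the mean share of their change in bond order that the three forming and breaking bonds have made, the charge on N4 and the synchronicity, all at the transition state.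

What separates the two pictures is found in the charges on the carbon atoms. For the migrating carbon, the charge on C5 at the transition state of channel 2, -0.13 e, is more positive than that at the transition state of channel 1, -0.18 e. For the carbon it is bonded to in the reactant, the charge on C7 at the transition state of channel 2, 0.12 e, is more negative than that at the transition state of channel 1, 0.15 e. At the receiving carbon the calculation gives a charge of 0.18 e on C2 at the transition state of channel 2, and for the other channel it gives a charge of 0.16 e on C2 at the transition state of channel 1.

For the energies, unless something else is named, an energy here is an electronic energy at B3LYP-D3/TZVP in the gas phase, and a barrier is counted from the reactant as the data set optimised it on its own. The energies are the RGD1 data set's own, at B3LYP-D3/TZVP; the set assigned each saddle point to its reaction with a trained classifier and reports no path followed from any of them at a DFT level; bond orders and charges are ours, at B3LYP-D3(BJ)/def2-SVP on the data set's geometries. On the two product sides, the reaction energy in electronic energy at B3LYP-D3/TZVP in the gas phase (between the molecules of the two sides, each as the data set optimised it on its own) on channel 1, -23.2 kcal/mol, and that on channel 2, -23.2 kcal/mol, are about the same. On the barriers, the blind forecast that channel 2 would have the lower barrier does not hold: the barrier in electronic energy at B3LYP-D3/TZVP in the gas phase (above the reactant as the data set optimised it on its own) on channel 1, 52.8 kcal/mol, and that on channel 2, 52.2 kcal/mol, are about the same. As for the gap, the barrier in electronic energy at B3LYP-D3/TZVP in the gas phase (above the reactant as the data set optimised it on its own) of channel 2 and that of channel 1 lie 0.6 kcal/mol apart, which counts as about the same. On the fork itself, channel 2 and channel 1 lie too close to name a winner.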